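Notes to self, on this step: `CC[C:1]#[N+:7][CH2-:4].O=[N+]([O-])[C:5]1=[CH:6]CCC1>>CC[C:1]1=[N:7][CH2:4][C@H:6]2CCC[C@@:5]12[N+](=O)[O-]`.

On seeing these structures the forecaster thought that the methylene end of the left-hand molecule would be the attacking end, with the negative charge mainly on C4. As drawn, from left to right, this step is a 1,3-dipolar cycloaddition of a nitrile ylide to an alkene. Here partner A is `[CH2-:4][N+:7]#[C:1]CC`, which bears C1, C4 and N7, and partner B is `O=[N+]([O-])[C:5]1=[CH:6]CCC1`, which bears C5 and C6.

First, what the drawing alone gives. Partner A has a formal plus on N7, a formal minus on C4 and an ethyl group on C1. Partner B is a five-carbon ring bearing a nitro group. The nitro group stands on C5, and C6 carries one hydrogen. Two bonds form, C1-C5 and C4-C6. The product is two five-membered rings sharing one bond.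

Back to the forecaster's line of thought. It reasoned that the nitro group would pull density away from C6, the carbon beta to it. The forecaster concluded that C4 should attack C6 and that C1-C5 would join later in the same event. It expected C4-C6 to be well advanced at the transition state and C1-C5 to be still long there. The forecaster reasoned that a reactive dipole and an activated alkene should make the electronic climb small, and that the free-energy cost would come mainly from bringing two molecules together. It judged that forming two sigma bonds from a high-energy ylide would place the transition state early.

Now the calculation, one item at a time. The path runs in one stage. The saddle point has a C1-C5 distance of 2.54 Å at the transition state, and the forecast of 2.85 Å for C1-C5 was 0.31 Å too long. For the other forming bond the optimised structure has a C4-C6 distance of 2.51 Å; the forecast of 2.15 Å for C4-C6 was 0.36 Å too short. For scale, the path ends with a C1-C5 distance of 1.54 Å at the product end of the path and a C4-C6 distance of 1.55 Å.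

Next, how far the bonds have come. The bond orders are of Wiberg's kind, in the IAO basis and the charges are IAO charges, at B3LYP-D3(BJ)/def2-SVP. The saddle point carries a bond order of 0.12 for C1-C5 at the transition state and a bond order of 0.23 for C4-C6. Two bonds inside the partners are worth a look too: the same point has a bond order of 1.58 for C5-C6 and a bond order of 1.40 for C4-N7. C1-C5 stands at 12% of its change in bond order, and C4-C6 stands at 23% of its change in bond order. On average the two forming bonds stand at 18% of their change in bond order. Their balance comes as a synchronicity of 0.69 at the transition state. The blind forecast that the transition state would be early holds: this is an early transition state.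

On charge, partner A has given up 0.22 e of charge at the transition state, and partner B has taken up 0.22 e of charge at the transition state. On C1 itself the path runs from a charge of -0.08 e on C1 at the reactant end of the path to a charge of 0.09 e on C1 at the transition state. C5 goes from a charge of 0.04 e on C5 at the reactant end of the path to a charge of 0.01 e on C5 at the transition state.

Energies last. For these, unless the sentence names something else, read every energy as free energy (low modes after Grimme, 1 M) at ωB97M-V/def2-TZVP on geometries from B3LYP-D3(BJ)/def2-SVP in the gas phase and every barrier as measured from the separated molecules. The bill opens with 10.1 kcal/mol of electronic energy to distort partner A into its transition-state shape at B3LYP-D3(BJ)/def2-SVP in the gas phase. Next comes 3.0 kcal/mol of electronic energy to distort partner B into its transition-state shape at B3LYP-D3(BJ)/def2-SVP in the gas phase. The two partners then meet with an electronic interaction energy of -19.0 kcal/mol between the two distorted partners at the transition state at B3LYP-D3(BJ)/def2-SVP in the gas phase. Across the whole step the calculation has a reaction energy of -62.1 kcal/mol in free energy (low modes after Grimme, 1 M) between the separate, relaxed molecules of the two sides at ωB97M-V/def2-TZVP//B3LYP-D3(BJ)/def2-SVP in the gas phase. The climb itself is a barrier that comes to 11.0 kcal/mol in free energy (low modes after Grimme, 1 M) above the separated molecules at ωB97M-V/def2-TZVP//B3LYP-D3(BJ)/def2-SVP in the gas phase. The blind forecast of 14.0 kcal/mol for the barrier in free energy (low modes after Grimme, 1 M) above the separated molecules at ωB97M-V/def2-TZVP//B3LYP-D3(BJ)/def2-SVP in the gas phase was 3.0 kcal/mol too high.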